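Look at the groups around the reacting atoms in `CC(=O)N(C)[C:4](=[CH2:2])[N-:8][N+:9]#[C:5]C>>CC(=O)N(C)[C:4]1=[N:8][N:9]=[C:5](C)[CH2:2]1`, and start with the two ends of the chain. C5 carries a methyl group. C2 is a bare methylene end, joined by a double bond to C4, and C4 also carries an amide nitrogen bearing a methyl group and an acetyl group. The step drawn here, read from left to right, is a 1,5-electrocyclisation of an N-vinyl nitrile imine. What does the reactant hold between those two ends? Running from C4 you meet N8, drawn with a negative charge, then N9, drawn with a positive charge, then C5, bound to N9 by a triple bond. What do you find on the other side of the arrow? The product, `CC(=O)N(C)[C:4]1=[N:8][N:9]=[C:5](C)[CH2:2]1`, is a neutral molecule built on a five-membered ring. Which bond is new? It is C5-C2, the one bond that forms, and it closes the ring. Which bonds are gone? None is lost outright. C4-C2 drops to a single bond, and N8-C4 rises to a double bond. C5-N9, triple in the reactant, is double in the product. And the charges? You find no formal charge on N8 or N9 in the product. The geometries come from B3LYP-D3(BJ)/def2-SVP and stay the same at both levels; a reaction energy is the difference between the reactant and the product, each at its lowest located minimum; the comparison is of electronic energies in the gas phase. The reaction energy of this step is -45.6 kcal/mol at B3LYP-D3(BJ)/def2-SVP, -54.8 kcal/mol at ωB97M-V/def2-TZVP, a shift of -9.2 kcal/mol. Over 133 counted steps of this class, the median shift is -11.2 kcal/mol, with eight of ten between -12.4 kcal/mol and -10.3 kcal/mol; this step is among those counted and lies over that span. For a further step of this class, take 11.2 kcal/mol off the value at B3LYP-D3(BJ)/def2-SVP, and the result estimates that step's reaction energy at ωB97M-V/def2-TZVP, with a margin of 1.2 kcal/mol (how far that span reaches from its median); that margin is on the change of level alone. For this step the rule yields -45.6 kcal/mol less 11.2 kcal/mol, that is -56.8 kcal/mol, against -54.8 kcal/mol at ωB97M-V/def2-TZVP; the two values lie 2.0 kcal/mol apart, outside the margin.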